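`CO[c:8]1[cH:5][cH:9]o[cH:7]1.c1coc([CH:2]=[O:6])n1`

Two bonds have to form, C9-C2 and C7-O6, in this step as drawn: `CO[c:8]1[cH:5][cH:9]o[cH:7]1.c1coc([CH:2]=[O:6])n1>>CO[C:8]1=[CH:5][C@@H:9]2O[C@H:7]1[O:6][C@H:2]2c1ncco1`. As drawn, from left to right, this step is a hetero-Diels-Alder reaction of a diene with a heterodienophile.

I read the partners now. The diene `CO[c:8]1[cH:5][cH:9]o[cH:7]1` is a five-membered ring with one oxygen. C9 and C7 both sit next to that ring oxygen, and C8 carries the methoxy group. The partner `[O:6]=[CH:2]c1ncco1` has its carbonyl, C2 and O6, on a second five-membered ring that holds an oxygen and a nitrogen. I join C2 to C9. I join O6 to C7. That gives the bridged product `CO[C:8]1=[CH:5][C@@H:9]2O[C@H:7]1[O:6][C@H:2]2c1ncco1`. C5-C8 rises to a double bond. C9-C5 drops to a single bond. C8-C7 drops to a single bond. C2-O6 drops to a single bond. The methoxy group stays on C8.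

Now for the calculation. The saddle point and the minima on both sides were optimised at B3LYP-D3(BJ)/def2-SVP in the gas phase. At the saddle point the reacting atoms form a ring of six atoms, and the shape is exo. Every other level here is a single point on those structures. How high is the barrier? How far does that number differ from level to level? What does the dispersion term contribute? I fix the convention now: what follows is electronic energy at B3LYP-D3(BJ)/def2-SVP in the gas phase, with each barrier counted from the separated molecules, wherever nothing else is named.

I start from the level of the optimisation, with a barrier that comes to 21.4 kcal/mol in electronic energy above the separated molecules at B3LYP-D3(BJ)/def2-SVP in the gas phase. I take the dispersion term away. That leaves a barrier that comes to 27.8 kcal/mol in electronic energy above the separated molecules at B3LYP/def2-SVP//B3LYP-D3(BJ)/def2-SVP in the gas phase. I put the dispersion term back and change the basis set. I note a barrier that comes to 24.6 kcal/mol in electronic energy above the separated molecules at B3LYP-D3(BJ)/def2-TZVP//B3LYP-D3(BJ)/def2-SVP in the gas phase. Now I return to the first basis set and take another functional. Here I write down a barrier that comes to 17.0 kcal/mol in electronic energy above the separated molecules at PBE0-D3(BJ)/def2-SVP//B3LYP-D3(BJ)/def2-SVP in the gas phase. One name remains on my list. It carries a barrier that comes to 21.9 kcal/mol in electronic energy above the separated molecules at ωB97X-D/def2-SVP//B3LYP-D3(BJ)/def2-SVP in the gas phase.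

Now the reaction energies, in the same order of levels. I open with a 1.5 kcal/mol reaction energy in electronic energy between the separate, relaxed molecules of the two sides at B3LYP-D3(BJ)/def2-SVP in the gas phase. The entry with the dispersion term taken away is a 7.5 kcal/mol reaction energy in electronic energy between the separate, relaxed molecules of the two sides at B3LYP/def2-SVP//B3LYP-D3(BJ)/def2-SVP in the gas phase. The change of basis set brings a 5.4 kcal/mol reaction energy in electronic energy between the separate, relaxed molecules of the two sides at B3LYP-D3(BJ)/def2-TZVP//B3LYP-D3(BJ)/def2-SVP in the gas phase. The next functional brings a -7.0 kcal/mol reaction energy in electronic energy between the separate, relaxed molecules of the two sides at PBE0-D3(BJ)/def2-SVP//B3LYP-D3(BJ)/def2-SVP in the gas phase. My list closes with a -3.8 kcal/mol reaction energy in electronic energy between the separate, relaxed molecules of the two sides at ωB97X-D/def2-SVP//B3LYP-D3(BJ)/def2-SVP in the gas phase.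

I go back to the barrier and write each shift against the level of the optimisation. The dispersion term comes up for its own line. At B3LYP-D3(BJ)/def2-SVP, in electronic energy, the D3(BJ) dispersion term lowers the barrier, counted from the separated molecules, by 6.4 kcal/mol. Next I take the basis set. In electronic energy in the gas phase, the change from B3LYP-D3(BJ)/def2-SVP to B3LYP-D3(BJ)/def2-TZVP//B3LYP-D3(BJ)/def2-SVP raises the barrier, counted from the separated molecules, by 3.2 kcal/mol. Then I take the two other functionals, one at a time. In electronic energy in the gas phase, the change from B3LYP-D3(BJ)/def2-SVP to PBE0-D3(BJ)/def2-SVP//B3LYP-D3(BJ)/def2-SVP lowers the barrier, counted from the separated molecules, by 4.4 kcal/mol. I finish my list here. In electronic energy in the gas phase, the change from B3LYP-D3(BJ)/def2-SVP to ωB97X-D/def2-SVP//B3LYP-D3(BJ)/def2-SVP moves the barrier, counted from the separated molecules, by 0.5 kcal/mol: the two values count as about the same. Outside that comparison, ωB97M-V/def2-TZVP, which benchmarks usually find more accurate, gives this step a barrier of 21.6 kcal/mol and a reaction energy of -4.6 kcal/mol on the same geometries. In electronic energy the step is therefore downhill, not uphill.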